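Good morning, and start with the bonds that have to be made in `C[C:1]#[N+:2][CH2-:4].C[C:7]#[C:3]c1cccc([N+](=O)[O-])c1>>C[C:1]1=[N:2][CH2:4][C:3](c2cccc([N+](=O)[O-])c2)=[C:7]1C`: two new bonds, C1-C7 and C4-C3, have to form, and in the drawing C7-C3 and C1-N2 each go from a triple bond to a double bond.

As drawn, from left to right, this step is a 1,3-dipolar cycloaddition of a nitrile ylide to an alkyne.

Read the left side with me. In the nitrile ylide, C1 carries a methyl group and is joined by a triple bond to N2, which bears the formal plus charge. N2 is joined to C4, a methylene end with the formal minus charge. So you have a chain of three atoms, C1, N2 and C4, with a carbon at each end. In the alkyne, C7 carries a methyl group and C3 carries the benzene ring, with the nitro group meta to C3 on that ring.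

Now the right side. You see a five-membered ring with one nitrogen in it. C1 is joined to C7 and C4 is joined to C3, so the ring closes through both ends of the chain. Notice what that does to the substituents: the two methyl groups stand on neighbouring ring atoms, and the nitrophenyl group stands on C3, right beside the methylene carbon C4. The nitro group is drawn alike on both sides.

Next, two conventions for everything that comes. The level is B3LYP-D3(BJ)/def2-SVP in the gas phase and the energies are given in electronic energy, unless something else is named; a barrier is counted from the complex of the two partners. Bond orders are Wiberg bond orders in the IAO basis.

Walk along the path now from the reactant end, and keep your eye on the pairs C1 and C7, C4 and C3. 24% into the stretch of the path in which the bonds change, the electronic energy at B3LYP-D3(BJ)/def2-SVP in the gas phase stands at 10.5 kcal/mol above the complex of the two partners; C1-C7 is 2.40 Å long (bond order 0.19), C4-C3 is 2.70 Å long (0.12).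

Where does the transition state lie? The transition state comes at 29% of the stretch of the path in which the bonds change.

And how far have the bond changes come there? Judged by how far the bond changes have come at the transition state, 19% on average (under 40% early, over 60% late), the transition state is early; the per cent of the stretch says where it lies on the way, which is another measure.

How high is the barrier? The calculation gives a barrier in electronic energy above the complex of the two partners at B3LYP-D3(BJ)/def2-SVP in the gas phase that comes to 10.7 kcal/mol. Beside it stands a barrier in electronic energy above the complex of the two partners at ωB97M-V/def2-TZVP//B3LYP-D3(BJ)/def2-SVP in the gas phase that comes to 12.4 kcal/mol.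

Along the path the bonds change in one stage.

Then look again at C1-C7 and C4-C3. 74% into the stretch of the path in which the bonds change, the electronic energy at B3LYP-D3(BJ)/def2-SVP in the gas phase stands at 25.7 kcal/mol below the complex of the two partners; C1-C7 is 1.79 Å long (bond order 0.85), C4-C3 is 2.01 Å long (0.72).

Mind this: the point at 74% of that stretch is not the path's end: its energy stands 59.6 kcal/mol above the minimum at the product end of the path. Over the whole step the calculation finds a reaction energy of -85.3 kcal/mol in electronic energy between the minima at the two ends of the path at B3LYP-D3(BJ)/def2-SVP in the gas phase.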